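The bonds to be made and broken come from this reaction: `COC(OC)[C@H:5]([CH2:3][CH:2]=[CH2:6])[CH:7]=[CH2:9]>>COC(OC)/[CH:5]=[CH:7]\[CH2:9][CH2:6][CH:2]=[CH2:3]`. C6-C9 forms, and C3-C5 breaks.

How are these four carbons linked in the reactant? Take the terminal methylene carbon C6. It has a double bond to C2, C2 is joined to the methylene carbon C3, C3 to the methine carbon C5, and C5 to C7, and C7 has a double bond to the terminal methylene carbon C9. The reactant therefore holds an open chain of six carbons with a double bond at each end, and C6 and C9 are those two ends.

What becomes of the bonds in between? The count of bonds at each carbon settles that. C6-C2 drops to a single bond, and C7-C9 drops to a single bond. C2-C3 rises to a double bond, and C5-C7 rises to a double bond.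

What does the product look like? It is again an open chain of the same six carbons, now running from C3 through C2, C6, C9 and C7 to C5. Every atom is neutral as drawn, and reactant and product are isomers.

Where does the dimethoxymethyl group stand? It stays on C5 throughout. In the reactant C5 is a drawn stereocentre, bearing that group, a hydrogen, C3 and C7. In the product C5 is a carbon of a double bond, and the stereocentre is gone. That double bond is drawn cis, with the dimethoxymethyl group and C9 on the same side.

What shape do the reacting atoms take between the two structures? At the saddle point of the calculation, C6, C2, C3, C5, C7 and C9 form a ring of six atoms, a chair.

No structure was relaxed in a solvent: each number there rests on single points at the gas-phase geometries and is set against the gas phase; energies are electronic, at B3LYP-D3(BJ)/def2-SVP, the barrier counted from the minimum at the reactant end of the path; 0.5 kcal/mol or less counts as about the same. The calculation gives the step a barrier of 31.6 kcal/mol in the gas phase. The conductor-like model leaves the barrier unchanged to the tenth of a kcal/mol in acetonitrile and leaves it unchanged to the tenth of a kcal/mol in toluene: both count as about the same as in the gas phase. SMD lowers the barrier by 0.2 kcal/mol in acetonitrile and lowers it by 0.3 kcal/mol in toluene: both count as about the same as in the gas phase. Which of the two continuum models is used, the conductor-like one or SMD, moves the barrier by no more than 0.5 kcal/mol for either solvent.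

Charges are IAO charges. The labelled atoms are the six chain carbons C2, C3, C5, C6, C7 and C9, and at them C6-C9 forms, C3-C5 breaks, C6-C2 drops to a single bond, C7-C9 drops to a single bond, C2-C3 rises to a double bond and C5-C7 rises to a double bond. The labelled atoms bear about as much charge, whatever its sign, at the transition state as at the reactant end of the path. In every 100 steps computed alike whose labelled atoms bear about as much charge, signs aside, at the transition state, acetonitrile in the conductor-like model lowers the barrier in 54, raises it in 13 and leaves it about the same in 33: this step belongs to the 33 with about the same barrier; in SMD acetonitrile leaves this step's barrier about the same.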